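`CC[CH:9]([NH:1][CH3:5])[N:7](C)C`

C9 carries an ethyl group and two nitrogens: the secondary nitrogen N1, which bears the methyl carbon C5 and a hydrogen, and the tertiary nitrogen N7, which bears two further methyl groups. C5 sits on N1, two bonds away from C9 and three bonds from N7. The reaction as drawn is `CC[CH:9]([NH:1][CH3:5])[N:7](C)C>>C[N:7](C)[CH3:5].[H]/[N:1]=[CH:9]\CC`. C5-N7 forms, N1-C5 breaks, C9-N7 breaks, and C9-N1 rises to a double bond. The methyl group C5 moves from N1 to N7, a tertiary amine leaves, and an imine remains with the ethyl group on C9. The reacting atoms N1, C9, N7 and C5 make up a ring of four atoms at the transition state.

The forecaster pictured N7 attacking C5 from the side still bonded to N1, since a backside approach would be impossible in so small a ring. The forecaster judged such a frontside displacement at a methyl carbon to be costly, and it expected no relief from the surrounding groups. The forecaster reasoned that the lone pair of N1 could feed the new double bond only once N1 began to release C5, so N1-C5 should change before C5-N7. The forecaster argued that the two ends of the path would lie close in energy, so the transition state should sit midway with C5 bridging both nitrogens. The whole event should run in one stage, with no intermediate and no hidden second phase.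

Now to the path itself. Bond orders are Wiberg bond orders in the IAO basis. Unless something else is named, an energy here is an electronic energy at B3LYP-D3(BJ)/def2-SVP in the gas phase, and a barrier is counted from the minimum at the reactant end of the path.

Where does the transition state lie? The transition state comes at 30% of the stretch of the path in which the bonds change. For the bonds around C5 and for C9-N7, at 30% of the stretch of the path in which the bonds change the electronic energy at B3LYP-D3(BJ)/def2-SVP in the gas phase is 87.3 kcal/mol above the minimum at the reactant end of the path, with C5-N7 at 2.02 Å (bond order 0.46), N1-C5 at 2.27 Å (0.45), C9-N7 at 1.50 Å (0.90). The blind forecast that the transition state would be central does not hold: judged by how far the bond changes have come, the transition state is early.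

How high is that saddle point? The transition state stands at the top of a barrier in electronic energy above the minimum at the reactant end of the path at B3LYP-D3(BJ)/def2-SVP in the gas phase that comes to 87.3 kcal/mol. Beside it stands a barrier in electronic energy above the minimum at the reactant end of the path at ωB97M-V/def2-TZVP//B3LYP-D3(BJ)/def2-SVP in the gas phase that comes to 88.2 kcal/mol. On the height of the climb, the blind forecast of 50.0 kcal/mol for the barrier in electronic energy above the minimum at the reactant end of the path at B3LYP-D3(BJ)/def2-SVP in the gas phase was 37.3 kcal/mol too low.

Do the bonds change together or one after the other? Along the path C5-N7 changes before C9-N7. Along the path C9-N7 lags behind N1-C5. Within the pair of bonds at the methyl carbon, the blind forecast that N1-C5 would change before C5-N7 along the path has the numbers leaning its way: they put N1-C5 ahead at the transition state, though not by enough on every measure for a firm call. The forecast that the path would run in one stage holds: along the path the bonds change in one stage.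

How far has C9-N7 gone at the close of the stretch? At 99% of the stretch of the path in which the bonds change the electronic energy at B3LYP-D3(BJ)/def2-SVP in the gas phase is 22.4 kcal/mol above the minimum at the reactant end of the path, with C5-N7 at 1.45 Å (bond order 1.01), N1-C5 at 2.88 Å (0.01), C9-N7 at 2.22 Å (0.15). The point at 99% of that stretch is not the path's end: its energy stands 12.0 kcal/mol above the minimum at the product end of the path. The calculation gives a reaction energy of 10.4 kcal/mol in electronic energy between the minima at the two ends of the path at B3LYP-D3(BJ)/def2-SVP in the gas phase. At this level the two ends lie further apart in energy than the forecaster expected.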